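A: These structures met the forecaster: `[CH:5](/[C@]12[C@@](CCCC1(C)C)(C)O2)=[CH:7]\C(=O)C.[CH:1]1=[CH:6]C[CH:9]=[CH:2]1.c1(c(c(c1=O)=O)Nc1ccccc1)Nc1ccccc1>>[C@]12(O[C@@]1(C(C)(C)CCC2)[C@H:5]1[C@H:6]2C[C@H:9]([CH:2]=[CH:1]2)[C@@H:7]1C(=O)C)C.N(c1c(c(c1Nc1ccccc1)=O)=O)c1ccccc1`. The forecaster was shown the drawings, the bonds that change, the method and what was asked, and no number. Its opening thought was that the cyclopentadiene should act as the four-carbon diene and the double bond C7-C5 as the two-carbon partner. The drawing shows a Diels-Alder reaction of an unsaturated carbonyl compound with a squaramide beside it.

B: What is drawn as changing?

A: C5-C6 and C7-C9 form. C7-C5 falls to a single bond, C1-C2 turns into a double bond, and C6-C1 and C2-C9 drop to single bonds.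

B: What role would the forecaster give the diphenylsquaramide?

A: The forecaster pictured it holding the acetyl oxygen through its two nitrogen-hydrogen donors. The forecaster expected this grip to draw electron density out of the enone and to lower its acceptor orbital.

B: Which new bond would be the shorter one at the transition state?

A: The forecaster reasoned that C5 would carry the largest acceptor coefficient and that positive charge would develop there. It concluded that C5-C6 should be the shorter bond and C7-C9 the longer one. The forecaster expected the grip on the carbonyl to widen that difference.

B: Would the substituent on C5 matter?

A: The forecaster argued that the epoxycyclohexyl group on C5 would resist close approach. It thought the epoxide oxygen would offer slight compensation. The forecaster judged that C5-C6 should not become very short.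

B: And the barrier?

A: The forecaster assumed a reference minimum with the diene lying against the bound enone. It reasoned that a plain enone with this diene would set the baseline. It reasoned that substitution on C5 would add to that baseline. It thought the binding at the carbonyl would remove a similar or slightly larger amount.

B: What does the calculation say?

A: The origin of the energies and structures is a neural network potential named OrbMol v2. The potential imitates ωB97M-V with def2-TZVPD. Geometries and energies both carry a correction from a small network taught on related steps at the potential's target DFT level. The scale is gas-phase electronic energy, from the minimum on the reactant side; in that minimum the molecules lie together as one complex.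

B: How high is the barrier, then?

A: The calculation arrives at an activation barrier of 24.8 kcal/mol. The blind forecast of 14.0 kcal/mol for the barrier lies 10.8 kcal/mol under the calculated value. The barrier counts from one arrangement and conformer of the partners, and a lower one is not ruled out.

B: And the overall energy change?

A: The step comes out with a -14.4 kcal/mol reaction energy, from start to end of the path, the products staying together as one complex.

B: How far have the bonds changed at the transition state?

A: GFN2-xTB gave the Wiberg bond orders. The saddle point carries a C5-C6 bond order of 0.39 at the saddle and a C7-C9 bond order of 0.18.

B: And the bonds that were there in the reactants?

A: The substrate's side shows a C7-C5 bond order of 1.41 in the transition structure. On the diene's side stand a C6-C1 bond order of 1.42, a C1-C2 bond order of 1.38 and a C2-C9 bond order of 1.52.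

B: What do the new bonds measure in the product?

A: The product has a C5-C6 separation of 1.58 Å at the path's end and C7-C9 measuring 1.57 Å at the path's end.

B: And at the transition state?

A: The computed structure shows C5-C6 of length 2.08 Å in the transition structure. The forecast of 2.08 Å for C5-C6 is exactly the calculated value. The other new bond shows C7-C9 measuring 2.43 Å in the transition structure. The guess of 2.60 Å for C7-C9 is 0.17 Å longer than the calculated value. Not drawn is a hydrogen bond at all three points, from a hydrogen on nitrogen of the diphenylsquaramide to a carbonyl oxygen (two bonds from C7). The drawing leaves out a hydrogen bond from another hydrogen on nitrogen of the diphenylsquaramide to a carbonyl oxygen (two bonds from C7), present at all three points.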